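Look at the drawn structures and name what sits around the reacting atoms: `N(C(=O)Nc1ccncc1)(C[CH:5]=[CH2:4])c1[c:9]c(C(C)(C)C)nn1-c1ccccc1>>c1cccc(c1)-n1nc(C(C)(C)C)[c:9]2c1N(C[C@H:5]2[CH2:4])C(=O)Nc1ccncc1`. C9 is a ring carbon of the pyrazole, it carries the radical, and it bears no hydrogen. What are its neighbours? One ring neighbour bears the tert-butyl group. The other bears a nitrogen, and that nitrogen holds two things: an allyl group and a carbonyl group whose second nitrogen carries a pyridine ring. The phenyl group stands on the ring nitrogen next to that carbon. Now the allyl group. C5 is its inner alkene carbon, joined to the methylene on nitrogen, and C4 is its terminal methylene.

Which bonds change? C5-C9 forms, and C4-C5 becomes single. In the product, C4 carries the radical, as a methylene group on the new ring. In kind, the step is a five-membered ring closure by an aryl radical on an allyl group.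

Two questions are open. How close are C5 and C9 at the transition state, and how much has the alkene bond stretched there? The transition state shows a C5-C9 distance of 2.26 Å in the transition state and a C4-C5 distance of 1.35 Å at the saddle. Compare the other two pictures: the computation shows C4-C5 of length 1.32 Å at the start of the path, then a C4-C5 distance of 1.48 Å at the end of the path alongside a C5-C9 distance of 1.52 Å at the path's end.

How high does the barrier lie, then? Behind both energies and geometries stands the neural network potential OrbMol v2. Throughout, barriers start from the starting minimum, as gas-phase electronic energy. The step needs a 4.7 kcal/mol barrier. And where does it finish? Its balance is a -29.8 kcal/mol reaction energy, between the path's two minima. The barrier comes from one starting conformer. The potential approximates ωB97M-V with def2-TZVPD.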